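The forecaster thought at once of many bonds moving in one motion, and it reasoned that such a step should be costly. Here is the step as drawn: `[H]/N=[C:1](/C)[C:2](=O)[N:9]1[CH2:7][CH2:6]1>>[CH2:7]=[CH2:6].[H]/N=[C:1](/C)[N:9]=[C:2]=O`. Read the drawing with that thought in mind. You see N9 in a three-membered ring with C6 and C7. N9 also carries the carbonyl carbon C2, and C2 is joined to C1, the imine carbon with its methyl group. On the right you find ethylene and a chain in which N9 stands between C1 and C2. What has to change? N9-C1 forms. C2-C1, C7-N9 and C6-N9 break. N9-C2 rises to a double bond, and C7-C6 rises to a double bond.

How high would you put the barrier with only this drawing in hand? The forecaster reasoned that the acyl group on N9 should weaken the ring bonds. It expected the imine nitrogen on C1 to ease the approach of N9 by lone-pair donation. Even so, the forecaster argued that cleaving a carbon-carbon bond at a carbonyl during a bridging migration should cost more than an ordinary pericyclic reaction.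

Where should the atoms stand at the saddle point? The forecaster pictured N9 roughly symmetrically between C1 and C2 in a bridged arrangement. It assumed that N9 would keep a strong partial bond to C2 throughout. It expected C2-C1 to be stretched but still unsevered, and it expected N9-C1 to be somewhat longer. The forecaster argued that the release of ethylene should speak against a very late saddle, and it argued that the extensive reorganisation should speak against a very early one. The forecaster concluded that the transition state should be central.

Now you can open the calculation. Unless something else is named, an energy here is an electronic energy at ωB97M-V/def2-TZVP on geometries from B3LYP-D3(BJ)/def2-SVP in the gas phase, and a barrier is counted from the minimum at the reactant end of the path. How high is the climb? Keeping the structures of the saddle point and of the minima on both sides as B3LYP-D3(BJ)/def2-SVP gave them, the barrier in electronic energy above the minimum at the reactant end of the path in the gas phase is 61.5 kcal/mol at B3LYP-D3(BJ)/def2-SVP, 67.2 kcal/mol at M06-2X/def2-TZVP and 64.0 kcal/mol at ωB97M-V/def2-TZVP. The blind forecast of 62.0 kcal/mol for the barrier in electronic energy above the minimum at the reactant end of the path at ωB97M-V/def2-TZVP//B3LYP-D3(BJ)/def2-SVP in the gas phase was 2.0 kcal/mol too low, which counts as a hit. And the step as a whole? The calculation gives a reaction energy in electronic energy between the minima at the two ends of the path at ωB97M-V/def2-TZVP//B3LYP-D3(BJ)/def2-SVP in the gas phase that comes to -7.3 kcal/mol.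

Turn to the geometry, beginning with the carbon-carbon bond that breaks. For C2-C1 the path offers a C2-C1 distance of 1.52 Å at the reactant end of the path and a C2-C1 distance of 1.68 Å at the transition state. The forecast of 1.95 Å for C2-C1 was 0.27 Å too long. What about the new bond at C1? Here the optimised structures have an N9-C1 distance of 1.41 Å at the product end of the path and an N9-C1 distance of 2.13 Å at the transition state. The forecast of 2.05 Å for N9-C1 was 0.08 Å too short, which counts as a hit.

Then come the two ring bonds, which start at a C7-N9 distance of 1.44 Å at the reactant end of the path and a C6-N9 distance of 1.45 Å. C6-N9 at the transition state, 2.17 Å, is shorter than C7-N9, 2.33 Å.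

How far has each bond come? Bond orders are Wiberg bond orders in the IAO basis and charges are IAO charges, at B3LYP-D3(BJ)/def2-SVP. C7-N9 has made 79% of its change in bond order at the transition state, and C6-N9 has made 74% of its change in bond order. On the other side of the ledger, C2-C1 has made 36% of its change in bond order, and N9-C1 has made 19% of its change in bond order. The two bonds that gain order appear as N9-C2 with a bond order of 1.62 and C7-C6 with a bond order of 1.69. N9 is bound more strongly to C2 than to C1, and sits less symmetrically between them than the forecaster pictured. The four forming and breaking bonds have made 52% of their change in bond order on average. The blind forecast that the transition state would be central holds: this is a central transition state.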